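`COC(=O)[c:6]1c(=O)o[cH:4][cH:5][cH:9]1.F[CH:2]=[CH2:8]`

Do C6-C2 and C4-C8 have to be made here, and does any bond have to break? Read the reaction as drawn: `COC(=O)[c:6]1c(=O)o[cH:4][cH:5][cH:9]1.F[CH:2]=[CH2:8]>>COC(=O)[C@@:6]12C(=O)O[C@@H:4]([CH:5]=[CH:9]1)[CH2:8][C@H:2]2F`. The step drawn here, read from left to right, is a Diels-Alder reaction of a 2-pyrone with an alkene.

On the left stands the pyrone `COC(=O)[c:6]1[cH:9][cH:5][cH:4]oc1=O`, a six-membered ring holding one ring oxygen, a carbonyl carbon beside that oxygen, and a methyl ester group on the next ring carbon. Its partner is `[CH2:8]=[CH:2]F`, ethene carrying one fluorine. On the right stands a single molecule, `COC(=O)[C@@:6]12[CH:9]=[CH:5][C@@H:4]([CH2:8][C@H:2]1F)OC2=O`, a bridged lactone. What is new on the product side? C6-C2 forms, and C4-C8 forms. Does any pair of atoms lose its link? None does. C2-C8 drops to a single bond. In the former pyrone ring, C5-C9 rises to a double bond, while C6-C9 and C5-C4 drop to single bonds. What sits at the reacting atoms? C6 carries the ester group and the lactone carbonyl carbon. C4 carries the ring oxygen and one hydrogen. C2 carries the fluorine and one hydrogen, and C8 is the methylene end of the alkene. In the product, C6 and C4 are the bridgeheads, joined through the lactone carbonyl carbon and ring oxygen, through C9 and C5, and through C2 and C8.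

By reaction energy is meant the difference between the separate, relaxed molecules of the two sides; the comparison is of electronic energies in the gas phase; only the level of the energy changes: the geometries are those of B3LYP-D3(BJ)/def2-SVP. From B3LYP-D3(BJ)/def2-SVP to B3LYP-D3(BJ)/def2-TZVP this step's reaction energy goes from -27.4 kcal/mol to -20.4 kcal/mol: the reaction energy shifts by +7.0 kcal/mol. For this class (317 counted steps), the shift has its median at +7.0 kcal/mol; +6.2 kcal/mol to +8.4 kcal/mol holds eight of ten; among those counted, this step lies inside that span. For a further step of this class, add 7.0 kcal/mol to the value at B3LYP-D3(BJ)/def2-SVP, and the result estimates its reaction energy at B3LYP-D3(BJ)/def2-TZVP, with a margin of 1.4 kcal/mol (how far the span above reaches from its median); that margin is on the change of level alone. Worked on this step, -27.4 kcal/mol plus 7.0 kcal/mol makes -20.4 kcal/mol: the value at B3LYP-D3(BJ)/def2-TZVP, to the tenth. B3LYP-D3(BJ)/def2-TZVP puts this step's reaction energy too high: on the same geometries ωB97M-V/def2-TZVP gives -32.6 kcal/mol.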